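Notes to self on this rearrangement, starting from `FC(F)(F)O/[CH:6]=[CH:3]\[CH2:4][O:1][CH:7]=[CH2:9]`. Reading the drawing: C6 carries the trifluoromethoxy group and is doubly bonded to C3. C3 is attached to the methylene C4, and C4 hangs on the ether oxygen O1. On the other side of O1 sits a vinyl group, C7 doubly bonded to the terminal methylene C9. So the chain C6, C3, C4, O1, C7, C9 is an allyl unit and a vinyl unit joined through oxygen.

The product is `FC(F)(F)O[C@@H:6]([CH2:9][CH:7]=[O:1])[CH:3]=[CH2:4]`. Comparing the two drawings, C9-C6 forms and O1-C4 breaks. C7-O1 rises to a double bond, which makes the aldehyde, and C4-C3 rises to a double bond, giving the new terminal vinyl group. C9-C7 drops to a single bond, and so does C3-C6. C6 ends up as a stereocentre bearing the trifluoromethoxy group, the new vinyl group and the methylene C9.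

At the saddle point the reacting atoms form a ring of six atoms, in a chair shape. All geometries come from B3LYP-D3(BJ)/def2-SVP; the other levels are single points on those structures.

Questions I want answered. How high is the barrier at the geometry's own level? What does each of the other levels give for it? What does each give for the reaction energy?

Convention for the energies: what follows is electronic energy at B3LYP-D3(BJ)/def2-SVP in the gas phase wherever nothing else is named, with each barrier counted from the reactant at its lowest located minimum.

At the geometry's own level the optimised structures yield a barrier of 28.5 kcal/mol in electronic energy above the reactant at its lowest located minimum at B3LYP-D3(BJ)/def2-SVP in the gas phase. The single point next in line returns a barrier of 30.7 kcal/mol in electronic energy above the reactant at its lowest located minimum at B3LYP/6-31G(d)//B3LYP-D3(BJ)/def2-SVP in the gas phase. Then comes a barrier of 31.2 kcal/mol in electronic energy above the reactant at its lowest located minimum at PBE0-D3(BJ)/def2-TZVP//B3LYP-D3(BJ)/def2-SVP in the gas phase. After that I have a barrier of 35.2 kcal/mol in electronic energy above the reactant at its lowest located minimum at M06-2X/def2-TZVP//B3LYP-D3(BJ)/def2-SVP in the gas phase. The remaining one is a barrier of 35.5 kcal/mol in electronic energy above the reactant at its lowest located minimum at ωB97X-D/def2-SVP//B3LYP-D3(BJ)/def2-SVP in the gas phase.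

Now the reaction energies, same order of levels. The starting entry is a reaction energy of -16.5 kcal/mol in electronic energy between the separate, relaxed molecules of the two sides at B3LYP-D3(BJ)/def2-SVP in the gas phase. Next to it stands a reaction energy of -15.6 kcal/mol in electronic energy between the separate, relaxed molecules of the two sides at B3LYP/6-31G(d)//B3LYP-D3(BJ)/def2-SVP in the gas phase. The third entry is a reaction energy of -15.6 kcal/mol in electronic energy between the separate, relaxed molecules of the two sides at PBE0-D3(BJ)/def2-TZVP//B3LYP-D3(BJ)/def2-SVP in the gas phase. The fourth is a reaction energy of -14.2 kcal/mol in electronic energy between the separate, relaxed molecules of the two sides at M06-2X/def2-TZVP//B3LYP-D3(BJ)/def2-SVP in the gas phase. The fifth is a reaction energy of -17.8 kcal/mol in electronic energy between the separate, relaxed molecules of the two sides at ωB97X-D/def2-SVP//B3LYP-D3(BJ)/def2-SVP in the gas phase.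

Finally the shifts of the barrier against the geometry's own level, again in that order. Going from B3LYP-D3(BJ)/def2-SVP to B3LYP/6-31G(d)//B3LYP-D3(BJ)/def2-SVP, in electronic energy in the gas phase, raises the barrier, counted from the reactant at its lowest located minimum, by 2.2 kcal/mol. Going from B3LYP-D3(BJ)/def2-SVP to PBE0-D3(BJ)/def2-TZVP//B3LYP-D3(BJ)/def2-SVP, in electronic energy in the gas phase, raises the barrier, counted from the reactant at its lowest located minimum, by 2.7 kcal/mol. Going from B3LYP-D3(BJ)/def2-SVP to M06-2X/def2-TZVP//B3LYP-D3(BJ)/def2-SVP, in electronic energy in the gas phase, raises the barrier, counted from the reactant at its lowest located minimum, by 6.7 kcal/mol. Going from B3LYP-D3(BJ)/def2-SVP to ωB97X-D/def2-SVP//B3LYP-D3(BJ)/def2-SVP, in electronic energy in the gas phase, raises the barrier, counted from the reactant at its lowest located minimum, by 6.9 kcal/mol.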